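Question: follow the reaction below from its two reactants to its product, and say where the transition state lies and how high the barrier is.

One reactant, `C/[N+:5]([O-:3])=[CH:8]/C1CC1`, has a nitrogen, N5, with a formal positive charge. N5 carries a methyl group and the oxygen O3, which has a formal negative charge, and it is double-bonded to C8. C8 bears a hydrogen and a cyclopropyl group. The other reactant, `C1CC[C:1](=[S:9])C1`, is a ring of five carbon atoms. One of these carbons, C1, carries a double bond to the sulfur S9 and has a methylene group on each side in the ring.

The reaction as drawn is `C/[N+:5]([O-:3])=[CH:8]/C1CC1.C1CC[C:1](=[S:9])C1>>C[N:5]1[O:3][C:1]2(CCCC2)[S:9][C@@H:8]1C1CC1`.

The step drawn here, read from left to right, is a 1,3-dipolar cycloaddition of a nitrone to a thiocarbonyl group.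

Reading the two sides against each other, C8-S9 forms and O3-C1 forms. C8-N5 drops to a single bond, and S9-C1 drops to a single bond. The new ring holds N5, O3, C1, S9 and C8, and the formal charges on N5 and O3 are gone from the drawing. N5 keeps its methyl group and C8 its cyclopropyl group, while C1 stays in the carbon ring and is now shared by both rings.

What remains open concerns the path, and lengths and orders of the changing bonds will describe it; by bond order is meant the Wiberg bond order in the IAO basis. For the energies, here the level is B3LYP-D3(BJ)/def2-SVP in the gas phase, energies are told in electronic energy and a barrier is measured from the complex of the two partners, save where something else is named. The path runs in one stage.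

Take the distances C8-S9 and O3-C1 along the path. 27% into the stretch of the path in which the bonds change, the electronic energy at B3LYP-D3(BJ)/def2-SVP in the gas phase stands at 5.1 kcal/mol above the complex of the two partners; C8-S9 is 2.77 Å long (bond order 0.12), O3-C1 is 2.30 Å long (0.18).

Where does the transition state for closing C8-S9 and O3-C1 lie? The transition state is reached at 53% of the stretch of the path in which the bonds change.

How far have the bond changes at C8-S9 and O3-C1 come at that transition state? Judged by how far the bond changes have come at the transition state, 40% on average (under 40% early, over 60% late), the transition state is central; the per cent of the stretch says where it lies on the way, which is another measure.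

How high does the transition state for C8-S9 and O3-C1 stand? The climb comes out as a 7.7 kcal/mol barrier at B3LYP-D3(BJ)/def2-SVP in the gas phase, in electronic energy, above the complex of the two partners, and beside it stands an 8.8 kcal/mol barrier at ωB97M-V/def2-TZVP//B3LYP-D3(BJ)/def2-SVP in the gas phase, in electronic energy, above the complex of the two partners.

Return to C8-S9 and O3-C1 once more. 75% into the stretch of the path in which the bonds change, the electronic energy at B3LYP-D3(BJ)/def2-SVP in the gas phase stands at 2.6 kcal/mol above the complex of the two partners; C8-S9 is 2.29 Å long (bond order 0.60), O3-C1 is 1.67 Å long (0.72).

The point at 75% of that stretch is not the path's end: its energy stands 13.1 kcal/mol above the minimum at the product end of the path. The calculation finds a reaction energy of -10.5 kcal/mol at B3LYP-D3(BJ)/def2-SVP in the gas phase, in electronic energy, between the minima at the two ends of the path.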